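Two neighbouring carbons carry the reacting groups, and each of them bears an aminooxy group bound through its oxygen: `C[C@H:9]([O:6]N)[C@H:2](N)[O:4]N>>C[C@@H:9]([O:4]N)[C@@H:2](N)[O:6]N`. In this step, as in every member of its class, two carbon-oxygen bonds form and two carbon-oxygen bonds break; the members are steps that start from one molecule, all from two public data sets and recomputed here. The class takes in which changing bonds share an atom and leaves out all else in a structure; in size the members go up to 9 non-hydrogen atoms.

What is the reactant? It is an open chain of three carbons with no formal charge. C9 stands next to the terminal methyl group and bears one hydrogen and the aminooxy group joined through O6. C2 is bonded to C9 and bears one hydrogen, an amino group and the aminooxy group joined through O4. Of the two reacting carbons, only C2 carries a nitrogen directly.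

Which bonds change? All four are single bonds as drawn. C2-O4 breaks, C9-O6 breaks, C2-O6 forms and C9-O4 forms. Each oxygen takes its amino group along to the other carbon.

Which atoms meet at the saddle point? There C2, O4, C9 and O6 form a ring of four atoms.

What is new in the product? C2 now bears O6 beside its amino group, and C9 bears O4 beside its methyl group. The drawn configuration is inverted at both C2 and C9.

Both barriers count from the minimum at the reactant end of the path, at B3LYP-D3(BJ)/def2-SVP in the gas phase, with geometries and harmonic frequencies of that level; in this class one molecule passes through the saddle point. The energy that vibrations keep at absolute zero, the zero-point energy, differs between starting point and saddle point: that difference is added to the electronic barrier. For this step the calculation gives 62.5 kcal/mol in electronic energy and 58.5 kcal/mol with zero-point energy: its correction is -4.0 kcal/mol. Counted over 127 of the class's steps, the correction has a median of -3.4 kcal/mol; the middle four fifths reach from -4.2 kcal/mol to -2.8 kcal/mol; the step told here lies inside that range. With only the electronic barrier of a further step in hand: take off 3.4 kcal/mol, keep 0.8 kcal/mol as margin; at least four of five counted steps lay inside. What the median correction gives here, 59.1 kcal/mol, misses the computed 58.5 kcal/mol by 0.6 kcal/mol: inside the margin. B3LYP-D3(BJ)/def2-SVP puts this step's electronic barrier too low: on the same geometries ωB97M-V/def2-TZVP gives 70.5 kcal/mol.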